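`N#C[C:5]#[N+:4][O-:3].O=[N+]([O-])/[CH:7]=[CH:8]/C(F)(F)F`

Read off the structures as drawn, a cyano group sits on C5 of one molecule, while the other carries a nitro group on C7 and a trifluoromethyl group on C8: `N#C[C:5]#[N+:4][O-:3].O=[N+]([O-])/[CH:7]=[CH:8]/C(F)(F)F>>N#C[C:5]1=[N:4][O:3][C@@H:7]([N+](=O)[O-])[C@@H:8]1C(F)(F)F`. As drawn, from left to right, this step is a 1,3-dipolar cycloaddition of a nitrile oxide to an alkene. The nitrile oxide is an open chain that runs from the cyano group through C5, triple-bonded to N4, to O3 at the end. N4 carries a formal positive charge, O3 carries a formal negative charge, and C5 bears no hydrogen. The alkene has a double bond between C7 and C8, with one hydrogen on each of these carbons, and its nitro and trifluoromethyl groups are drawn on opposite sides of that bond. The nitrogen of the nitro group is bonded directly to C7, and the carbon of the trifluoromethyl group directly to C8. Two bonds form between the molecules. C5-C8 joins the carbon bearing the cyano group to the carbon bearing the trifluoromethyl group, and O3-C7 joins the oxygen of the nitrile oxide to the carbon bearing the nitro group. In the same step, C5-N4 drops to a double bond and C8-C7 drops to a single bond. N4 and O3 stay joined, and neither carries a formal charge in the drawn product. That product holds a new five-membered ring of C5, N4, O3, C7 and C8. In this ring, C5 bears the cyano group, C7 the nitro group and a hydrogen, and C8 the trifluoromethyl group and a hydrogen, with C7 and C8 drawn as stereocentres. Electronic energies in the gas phase, barriers from the separated molecules; both levels on geometries from B3LYP-D3(BJ)/def2-SVP. The barrier of this step: 9.4 kcal/mol at B3LYP-D3(BJ)/def2-SVP; 12.9 kcal/mol at B3LYP-D3(BJ)/def2-TZVP; the move, +3.5 kcal/mol. Among the 1,455 steps of its class computed alike the median move is +2.9 kcal/mol; between +2.1 kcal/mol and +4.0 kcal/mol lie eight of ten: this step lies inside that span. What to allow for on a next step of this class computed alike: 1.1 kcal/mol around the barrier at B3LYP-D3(BJ)/def2-SVP with the class's median added, as in eight of ten or more of these steps. This step's own sum, 12.3 kcal/mol, misses its barrier at B3LYP-D3(BJ)/def2-TZVP by 0.6 kcal/mol: within the allowance; without the median added the miss is 3.5 kcal/mol; this step is one of the 1,455 steps counted.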